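Before any energy, what do the structures themselves tell? The step as drawn is `C=C[N:9]=[N+:4]=[N-:3].C[C:8](C1CC1)=[CH2:2]>>C=C[N:9]1[N:4]=[N:3][C@@:8](C)(C2CC2)[CH2:2]1`. On the left stands an azide whose chain runs N9, N4, N3, and N9 carries a vinyl group. Its partner is an alkene: C8 bears a methyl group and a cyclopropyl ring, while C2 is a plain methylene end. Which bonds have to change can be read directly. N9-C2 forms, N3-C8 forms, C2-C8 drops to a single bond and N9-N4 drops to a single bond, and the product holds a five-membered ring of N9, N4, N3, C8 and C2.

The step drawn here, read from left to right, is a 1,3-dipolar cycloaddition of an azide to an alkene.

What has to be known before any number deserves trust? To begin with, where the structures come from. The saddle point and the minima on both sides were optimised at B3LYP-D3(BJ)/def2-SVP, and every other level in this account is a single point on those geometries. At the saddle point the reacting atoms form a ring of five atoms. How high is the barrier at that level, what is the reaction energy, and how much of each figure belongs to the level? Unless the sentence names something else, read every energy as electronic energy at B3LYP-D3(BJ)/def2-SVP in the gas phase and every barrier as measured from the separated molecules. The calculation gives a barrier that comes to 15.0 kcal/mol in electronic energy above the separated molecules at B3LYP-D3(BJ)/def2-SVP in the gas phase. The step itself comes with a -32.4 kcal/mol reaction energy in electronic energy between the separate, relaxed molecules of the two sides at B3LYP-D3(BJ)/def2-SVP in the gas phase.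

A sceptic now asks what other levels make of these geometries. Two of the remaining levels carry the same basis set, and the third has one of its own. The pair comes next. One of the two brings a barrier that comes to 20.9 kcal/mol in electronic energy above the separated molecules at M06-2X/6-311+G(d,p)//B3LYP-D3(BJ)/def2-SVP in the gas phase. For the step as a whole, it brings a -35.7 kcal/mol reaction energy in electronic energy between the separate, relaxed molecules of the two sides at M06-2X/6-311+G(d,p)//B3LYP-D3(BJ)/def2-SVP in the gas phase. What is the shift against the geometry's own level? With B3LYP-D3(BJ)/def2-SVP as the reference, M06-2X/6-311+G(d,p)//B3LYP-D3(BJ)/def2-SVP gives a barrier, counted from the separated molecules, that is 5.9 kcal/mol higher, in electronic energy in the gas phase.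

And the other member of the pair? Its figure is a barrier that comes to 20.9 kcal/mol in electronic energy above the separated molecules at ωB97X-D/6-311+G(d,p)//B3LYP-D3(BJ)/def2-SVP in the gas phase. Its figure for the whole step is a -35.6 kcal/mol reaction energy in electronic energy between the separate, relaxed molecules of the two sides at ωB97X-D/6-311+G(d,p)//B3LYP-D3(BJ)/def2-SVP in the gas phase. Its shift still has to be stated. With B3LYP-D3(BJ)/def2-SVP as the reference, ωB97X-D/6-311+G(d,p)//B3LYP-D3(BJ)/def2-SVP gives a barrier, counted from the separated molecules, that is 5.9 kcal/mol higher, in electronic energy in the gas phase.

That leaves the level with the other basis set. What does it give? The answer is a barrier that comes to 18.3 kcal/mol in electronic energy above the separated molecules at PBE0-D3(BJ)/def2-TZVP//B3LYP-D3(BJ)/def2-SVP in the gas phase. The two sides of the step stand apart by a -34.9 kcal/mol reaction energy in electronic energy between the separate, relaxed molecules of the two sides at PBE0-D3(BJ)/def2-TZVP//B3LYP-D3(BJ)/def2-SVP in the gas phase. One question remains, the size of its shift. With B3LYP-D3(BJ)/def2-SVP as the reference, PBE0-D3(BJ)/def2-TZVP//B3LYP-D3(BJ)/def2-SVP gives a barrier, counted from the separated molecules, that is 3.3 kcal/mol higher, in electronic energy in the gas phase.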